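Structures first, as drawn: `CC(C)C[C:5](=[O:7])[CH:9]=[C:3]=[O:6].FC(F)(F)[CH:10]=[O:4]>>CC(C)C[C:5]1=[CH:9][C:3](=[O:6])[O:4][C@H:10](C(F)(F)F)[O:7]1`.

As drawn, from left to right, this step is a [4+2] cycloaddition of an alpha-oxoketene with a carbonyl compound to a 1,3-dioxin-4-one.

Going round the reacting atoms of `CC(C)C[C:5](=[O:7])[CH:9]=[C:3]=[O:6]`: C5 is a ketone carbon, double-bonded to O7, and carries an isobutyl group through that group's methylene end. Next to it stands C9, which bears one hydrogen and links C5 to C3. C3 is the ketene carbon, double-bonded to both C9 and O6, and it bears nothing else. The chain O7, C5, C9, C3 is the four-atom stretch of the cycloaddition. The other molecule, `FC(F)(F)[CH:10]=[O:4]`, is trifluoroacetaldehyde. Its carbonyl carbon C10 bears one hydrogen and the trifluoromethyl group, and O4 is its carbonyl oxygen. C10 and O4 are the two-atom stretch.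

Two bonds form, both between the two molecules. O7-C10 forms, joining the ketone oxygen to the aldehyde carbon. C3-O4 forms, joining the ketene carbon to the aldehyde oxygen. O7-C5 drops to a single bond. C9-C3 drops to a single bond. C10-O4 drops to a single bond. C5-C9 rises to a double bond.

What is new in `CC(C)C[C:5]1=[CH:9][C:3](=[O:6])[O:4][C@H:10](C(F)(F)F)[O:7]1` is a six-membered ring of C5, C9, C3, O4, C10 and O7. C10 now bears both ring oxygens, its hydrogen and the trifluoromethyl group, and it is a stereocentre as drawn. C3 now bears O4 beside its carbonyl oxygen O6, and C5 bears O7 and the isobutyl group.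

Gas phase, electronic energies, barriers from the complex of the two partners; the geometries come from B3LYP-D3(BJ)/def2-SVP.

From the separated molecules this step's barrier at M06-2X/def2-TZVP reads 1.3 kcal/mol; they first bind to a complex 6.3 kcal/mol below them, and from that complex the barriers here are counted.

This step's barrier reads 7.6 kcal/mol at M06-2X/def2-TZVP and 6.6 kcal/mol at ωB97M-V/def2-TZVP, a move by -1.0 kcal/mol.

The class's own record, 248 steps computed alike: a median move of -1.1 kcal/mol, eight of ten from -1.5 kcal/mol to -0.7 kcal/mol: this step lies inside that span.

Add the class's median to a barrier at M06-2X/def2-TZVP: in eight of ten or more of these steps the sum lay within 0.4 kcal/mol of the barrier at ωB97M-V/def2-TZVP; on a next step of the class allow for as much.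

For this step too the sum came within the allowance: 6.5 kcal/mol, 0.1 kcal/mol from its barrier at ωB97M-V/def2-TZVP; with nothing added the two barriers lie 1.0 kcal/mol apart; this step is one of the 248 steps counted.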